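`[CH:1]#[N+:7][NH-:5].[CH2:8]=[O:6]`

Ring of five reacting atoms at the saddle point: C1, N7, N5, C8 and O6, for the step `[CH:1]#[N+:7][NH-:5].[CH2:8]=[O:6]>>[CH:1]1=[N:7][NH:5][CH2:8][O:6]1`. Reading the drawing: on the left, C1 is triple-bonded to N7, N7 carries the formal plus charge, and N5, bonded to N7, carries the formal minus charge. In the second molecule C8 and O6 share a double bond. Two bonds form, C1-O6 and N5-C8. O6-C8 drops to a single bond, and C1-N7 is drawn triple on the left and double on the right. The step drawn here, read from left to right, is a 1,3-dipolar cycloaddition of a nitrile imine to a carbonyl group.

The saddle point and the minima on both sides were optimised at B3LYP-D3(BJ)/def2-SVP, and each other level below is a single point on those structures. Open questions: how high is the barrier, what is the reaction energy, and how far do these numbers differ from level to level?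

Energies are given in electronic energy at B3LYP-D3(BJ)/def2-SVP in the gas phase, unless something else is named, and a barrier is counted from the separated molecules. The calculation has a barrier in electronic energy above the separated molecules at B3LYP-D3(BJ)/def2-SVP in the gas phase that comes to 3.2 kcal/mol. Beside it stands a reaction energy in electronic energy between the separate, relaxed molecules of the two sides at B3LYP-D3(BJ)/def2-SVP in the gas phase that comes to -53.6 kcal/mol.

Now the other levels, one functional after another, one basis set after another. Keep the basis set and take B3LYP/def2-SVP. This single point yields a barrier in electronic energy above the separated molecules at B3LYP/def2-SVP//B3LYP-D3(BJ)/def2-SVP in the gas phase that comes to 6.5 kcal/mol. For the whole step it has a reaction energy in electronic energy between the separate, relaxed molecules of the two sides at B3LYP/def2-SVP//B3LYP-D3(BJ)/def2-SVP in the gas phase that comes to -50.7 kcal/mol. As a shift, going from B3LYP-D3(BJ)/def2-SVP to B3LYP/def2-SVP//B3LYP-D3(BJ)/def2-SVP, in electronic energy in the gas phase, raises the barrier, counted from the separated molecules, by 3.3 kcal/mol.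

Next I change the basis set alone and take B3LYP-D3(BJ)/def2-TZVP. The step shows a barrier in electronic energy above the separated molecules at B3LYP-D3(BJ)/def2-TZVP//B3LYP-D3(BJ)/def2-SVP in the gas phase that comes to 4.8 kcal/mol. Its companion is a reaction energy in electronic energy between the separate, relaxed molecules of the two sides at B3LYP-D3(BJ)/def2-TZVP//B3LYP-D3(BJ)/def2-SVP in the gas phase that comes to -49.5 kcal/mol. The shift for this one: going from B3LYP-D3(BJ)/def2-SVP to B3LYP-D3(BJ)/def2-TZVP//B3LYP-D3(BJ)/def2-SVP, in electronic energy in the gas phase, raises the barrier, counted from the separated molecules, by 1.6 kcal/mol.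

Two levels then share a functional, M06-2X/6-311+G(d,p) and M06-2X/def2-TZVP. Taking the pair in that order, the computed step has a barrier in electronic energy above the separated molecules at M06-2X/6-311+G(d,p)//B3LYP-D3(BJ)/def2-SVP in the gas phase that comes to 4.6 kcal/mol. With it goes a reaction energy in electronic energy between the separate, relaxed molecules of the two sides at M06-2X/6-311+G(d,p)//B3LYP-D3(BJ)/def2-SVP in the gas phase that comes to -60.0 kcal/mol. As a shift, going from B3LYP-D3(BJ)/def2-SVP to M06-2X/6-311+G(d,p)//B3LYP-D3(BJ)/def2-SVP, in electronic energy in the gas phase, raises the barrier, counted from the separated molecules, by 1.4 kcal/mol. The second of the pair carries a barrier in electronic energy above the separated molecules at M06-2X/def2-TZVP//B3LYP-D3(BJ)/def2-SVP in the gas phase that comes to 5.7 kcal/mol. Its partner number is a reaction energy in electronic energy between the separate, relaxed molecules of the two sides at M06-2X/def2-TZVP//B3LYP-D3(BJ)/def2-SVP in the gas phase that comes to -59.1 kcal/mol. Noted as a shift, going from B3LYP-D3(BJ)/def2-SVP to M06-2X/def2-TZVP//B3LYP-D3(BJ)/def2-SVP, in electronic energy in the gas phase, raises the barrier, counted from the separated molecules, by 2.5 kcal/mol.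

The round closes with ωB97X-D/def2-TZVP. This single point yields a barrier in electronic energy above the separated molecules at ωB97X-D/def2-TZVP//B3LYP-D3(BJ)/def2-SVP in the gas phase that comes to 6.8 kcal/mol. For the whole step it has a reaction energy in electronic energy between the separate, relaxed molecules of the two sides at ωB97X-D/def2-TZVP//B3LYP-D3(BJ)/def2-SVP in the gas phase that comes to -57.1 kcal/mol. And the shift: going from B3LYP-D3(BJ)/def2-SVP to ωB97X-D/def2-TZVP//B3LYP-D3(BJ)/def2-SVP, in electronic energy in the gas phase, raises the barrier, counted from the separated molecules, by 3.6 kcal/mol.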